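Which bonds have to be made and broken in `O=[c:3]1[o:5][n:2][c:4]([CH2:7]c2ccc(-c3cccc(F)c3)cc2)[o:9]1>>O=[C:3]=[O:5].Fc1cccc(-c2ccc([CH2:7][N:2]=[C:4]=[O:9])cc2)c1`, and how far is the barrier of this step corrected?

The step drawn here, read from left to right, is a loss of carbon dioxide from a dioxazolone to an isocyanate (the Lossen type).

C7-N2 has to form, while C7-C4, N2-O5 and C3-O9 have to break: one bond is made and three are broken. In addition, C4-O9 and O5-C3 each rise to a double bond.

The reactant is a single molecule built around a five-membered ring of C3, O5, N2, C4 and O9. C3 stands between the two ring oxygens, O5 and O9, and carries a carbonyl oxygen outside the ring. O5 is joined to N2, and O9 is joined to C4. N2 carries no hydrogen and no substituent, and it is doubly bonded to C4 as drawn. The one substituent on the ring stands on C4: the methylene carbon C7. C7 has two hydrogens and is joined to a benzene ring. That benzene ring carries, in the para position to C7, a second benzene ring, and this second ring has a fluorine meta to the link between the two rings. Neither benzene ring has a bond that changes, and the fluorine stays where it is.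

The products are two separate molecules, and the five-membered ring is gone. C3 now has double bonds to O5 and to its carbonyl oxygen, and it has no other partner. C7 now bears N2 in place of C4. N2 carries C7 and C4, and C4 has double bonds to N2 and to O9, so an open chain of N2, C4 and O9 ends the methylene group.

Counted from the reactant at its lowest located minimum; in this class one molecule passes through the saddle point; all at B3LYP-D3(BJ)/def2-SVP in the gas phase, the geometries and harmonic frequencies too.

Zero-point energy is what a molecule's vibrations keep at absolute zero; a barrier takes in its change from starting point to saddle point.

37.1 kcal/mol in electronic energy, 33.9 kcal/mol with zero-point energy: a correction of -3.2 kcal/mol.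

Over 233 counted reactions of the class: a median of -3.2 kcal/mol, -3.3 kcal/mol to -3.0 kcal/mol for four in five.

Among these reactions a correction of -3.2 kcal/mol brought the electronic barrier to the one with zero-point energy, within a margin of 0.2 kcal/mol, in at least four cases in five.

37.1 kcal/mol less 3.2 kcal/mol leaves 33.9 kcal/mol; computed: 33.9 kcal/mol; the gap, 0.0 kcal/mol, lies inside the margin.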